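Question: how high is the barrier for loss of dihydrogen from `CC1=CNC(=O)C1`, and what does the transition state look like?

The forecaster thought at once of an elimination across the ring, with six electrons moving in a closed loop. The drawn structures show the frame of it. In `C[C:4]1=[CH:1][NH:5]C(=O)[CH2:9]1` the hydrogen H5 stands on the ring nitrogen N5 and the hydrogen H9 stands on the saturated ring carbon C9, which is joined to the carbonyl carbon. N5-H5 breaks, C9-H9 breaks, and H5-H9 forms, giving `C[C:4]1=[CH:9]C(=O)[N:5]=[CH:1]1` and `[H][H]`. In the drawing C4-C1 drops to a single bond, C4-C9 rises to a double bond, and C1-N5 rises to a double bond. The methyl group stays on C4 throughout.

On the barrier, the forecaster reasoned that the ring product would offer no special driving force for the loss of dihydrogen. It thought that the carbonyl group should loosen the bond from C9 to its hydrogen somewhat, but that the amide nitrogen would hold its hydrogen firmly. The forecaster argued that turning the amide nitrogen into an imine nitrogen would cost energy. It reasoned that two strong single bonds would have to break while the new bond between the hydrogens should already be largely made, so the intrinsic barrier was expected to be high.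

On the geometry, the forecaster assumed an energy cost for the step and concluded that the transition state should look like the products. C9-H9 was expected to be stretched substantially. The distance between the two hydrogens was expected to be close to that of the free molecule.

Now the calculation. The reacting atoms form a ring of five atoms at the saddle point, and the calculation gives lengths of 1.03 Å for H5-H9 and 1.56 Å for C9-H9 and 1.45 Å for N5-H5 at the transition state. For reference, it gives C9-H9 measuring 1.10 Å at the reactant end of the path and N5-H5 measuring 1.01 Å. The free molecule appears with H5-H9 measuring 0.76 Å at the product end of the path. The saddle point has a single imaginary frequency of 1702i cm-1, and of the stretching of the three forming and breaking bonds in the imaginary mode, H5-H9 makes up 49%.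

How far have the bonds changed? A word on definitions: the charges are IAO charges and the bond orders are of Wiberg's kind, in the IAO basis, at B3LYP-D3(BJ)/def2-SVP. On the two breaking bonds, the bond order of C9-H9 at the transition state, 0.40, and that of N5-H5, 0.41, are about the same. The new bond shows a bond order of 0.42 for H5-H9 at the transition state. Averaged, the three forming and breaking bonds have made 51% of their change in bond order on average. As for the course of the path, along the path the bonds change in one stage.

The hydrogens can also be followed by charge. The calculation gives 0.28 e on H5 at the reactant end of the path and 0.16 e on H9. At the saddle point it gives 0.09 e on H5 at the transition state and 0.01 e on H9.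

For the energies, barriers are counted from the minimum at the reactant end of the path; unless something else is named they are given in electronic energy, in the gas phase, at ωB97M-V/def2-TZVP//B3LYP-D3(BJ)/def2-SVP. The calculation gives a barrier of 89.9 kcal/mol in electronic energy above the minimum at the reactant end of the path at ωB97M-V/def2-TZVP//B3LYP-D3(BJ)/def2-SVP in the gas phase. It also gives a reaction energy of 46.8 kcal/mol in electronic energy between the minima at the two ends of the path at ωB97M-V/def2-TZVP//B3LYP-D3(BJ)/def2-SVP in the gas phase. Across the methods, the same saddle point gives a barrier in electronic energy above the minimum at the reactant end of the path in the gas phase of 88.3 kcal/mol at B3LYP-D3(BJ)/def2-SVP, 91.7 kcal/mol at M06-2X/def2-TZVP and 89.9 kcal/mol at ωB97M-V/def2-TZVP.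

The verdicts, item by item. On the height: the blind forecast of 66.0 kcal/mol for the barrier in electronic energy above the minimum at the reactant end of the path at ωB97M-V/def2-TZVP//B3LYP-D3(BJ)/def2-SVP in the gas phase came out 23.9 kcal/mol too low. On the new bond: the blind forecast of 0.95 Å for H5-H9 at the transition state came out 0.08 Å too short, which counts as a hit. On the bond at the saturated carbon: the forecast of 1.50 Å for C9-H9 came out 0.06 Å too short, which counts as a hit. On the place of the saddle point along the path: the blind forecast that the transition state would be late does not hold: the transition state is central.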